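Let us begin with what the forecaster could see, and what it could not. It had the drawing of the step, the bonds that change, the level and the medium. It had no energy, no length and no charge from the calculation. You have the same drawing in front of you: `Fc1ccc([N:9]=[N+:7]=[N-:5])cc1.CCOC[C:8]#[CH:4]>>CCOC[c:8]1[n:5][n:7][n:9](-c2ccc(F)cc2)[cH:4]1`. The step drawn here, read from left to right, is a 1,3-dipolar cycloaddition of an azide to an alkyne. Partner A is `[N-:5]=[N+:7]=[N:9]c1ccc(F)cc1`, which bears N5, N7 and N9, and partner B is `[CH:4]#[C:8]COCC`, which bears C4 and C8.

Read the labels with me. N9 carries the fluorophenyl ring, N7 stands in the middle of the azide, and N5 is its end nitrogen. C4 is the terminal alkyne carbon with its hydrogen, and C8 carries the ethoxymethyl group. Two bonds form, N9-C4 and N5-C8. The product holds a five-membered ring.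

What can you reason from that alone? Take the height of the barrier. The forecaster judged that neither partner was strongly activated. It thought the fluorophenyl group would be only mildly withdrawing. It thought the ethoxymethyl group would be a weak acceptor through the alkyne. With no metal in the drawing, the forecaster expected a large frontier orbital gap. It guessed a barrier from that gap.

What about the forming bonds? The forecaster expected the terminal carbon C4 and N9 to approach closely. It expected N5-C8 to trail at the substituted carbon, with N5 still partly engaged in the azide pi system.

And the look of the transition state? The forecaster reasoned that the large release of energy on closing the ring would push it toward the reactants. It reasoned that the bending of azide and alkyne would keep it from being truly early. It concluded that the transition state would be central.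

Now turn to the calculation. The saddle point carries a single imaginary frequency of 381i cm-1. How long are the forming bonds there? The optimised structure has N9-C4 measuring 2.21 Å at the transition state. The forecast of 2.15 Å for N9-C4 proved 0.06 Å too short, which counts as a hit. At the other end of the azide, the structure has N5-C8 measuring 2.15 Å. The forecast of 2.30 Å for N5-C8 proved 0.15 Å too long, which counts as a hit. The guess that N5-C8 would trail does not hold, though: that bond is slightly shorter than N9-C4. You want a yardstick for those distances, and the finished ring supplies one, with N9-C4 measuring 1.36 Å at the product end of the path and N5-C8 measuring 1.36 Å.

Distances alone will take you only so far, so we need a second measure. Charges are IAO charges and bond orders are Wiberg bond orders in the IAO basis, at B3LYP-D3(BJ)/def2-SVP. How far have the two new bonds come at the saddle point? The calculation reports N9-C4 with a bond order of 0.27 at the transition state and N5-C8 with a bond order of 0.30. On average the two forming bonds stand at 22% of their change in bond order. The blind forecast that the transition state would be central does not hold: this is an early transition state. At the transition state, N5-C8 and N9-C4 are about equally far along, with a synchronicity of 0.97 at the transition state. The path runs in one stage. Inside the partners, the same structure has N7-N5 with a bond order of 2.11 at the transition state and C4-C8 with a bond order of 2.53.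

That leaves the energy. Unless something else is named, an energy here is an electronic energy at ωB97M-V/def2-TZVP on geometries from B3LYP-D3(BJ)/def2-SVP in the gas phase and a barrier is counted from the separated molecules. For the step as a whole, the calculation arrives at a -73.4 kcal/mol reaction energy in electronic energy between the separate, relaxed molecules of the two sides at ωB97M-V/def2-TZVP//B3LYP-D3(BJ)/def2-SVP in the gas phase. And the climb? Begin with the cost of reshaping each partner: the electronic distortion energy of partner B at B3LYP-D3(BJ)/def2-SVP in the gas phase, 6.9 kcal/mol, is smaller than that of partner A, 18.7 kcal/mol. The 18.7 kcal/mol of electronic energy to distort partner A, the 6.9 kcal/mol of electronic energy to distort partner B and the electronic interaction energy of -12.7 kcal/mol between them add up to the barrier of 12.9 kcal/mol in electronic energy above the separated molecules at B3LYP-D3(BJ)/def2-SVP in the gas phase.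

Two continuum solvents come next. Going from the gas phase to a conductor-like polarizable continuum model of acetonitrile at B3LYP-D3(BJ)/def2-SVP, in electronic energy, raises the barrier, counted from the separated molecules, by 1.7 kcal/mol. Going from the gas phase to the SMD (solvation model based on density) continuum model of toluene at B3LYP-D3(BJ)/def2-SVP, in electronic energy, moves the barrier, counted from the separated molecules, by 0.3 kcal/mol: the two values count as about the same.

What happens across the functionals? One set of structures, the saddle point and the minima on both sides as optimised at B3LYP-D3(BJ)/def2-SVP, gives a barrier in electronic energy above the separated molecules in the gas phase of 12.9 kcal/mol at B3LYP-D3(BJ)/def2-SVP, 16.9 kcal/mol at M06-2X/6-31G(d), 12.8 kcal/mol at PBE0-D3(BJ)/def2-SVP, 20.6 kcal/mol at ωB97X-D/def2-TZVP and 18.7 kcal/mol at ωB97M-V/def2-TZVP. The blind forecast of 25.0 kcal/mol for the barrier in electronic energy above the separated molecules at ωB97M-V/def2-TZVP//B3LYP-D3(BJ)/def2-SVP in the gas phase proved 6.3 kcal/mol too high.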